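The dimethoxymethyl member: `[CH3:3][OH:9].COC(OC)/[CH:5]=[N:4]/C>>[CH2:3]=[O:9].COC(OC)[CH2:5][NH:4]C`. The 4-(methoxycarbonyl)phenyl member: `[CH3:3][OH:9].COC(=O)c1ccc(/[CH:5]=[N:4]/C)cc1>>[CH2:3]=[O:9].COC(=O)c1ccc([CH2:5][NH:4]C)cc1`. As drawn, from left to right, either reaction is an uncatalysed transfer of two hydrogens from an alcohol to an imine.

The single change between the two structures is the group on C5. In the dimethoxymethyl member, C5 bears a carbon that carries one hydrogen and two methoxy groups. In the 4-(methoxycarbonyl)phenyl member, C5 bears a benzene ring, and the methyl ester group stands on the ring carbon opposite the one bonded to C5. Either group is attached directly to C5, an atom that takes up a new bond to hydrogen in the reaction. Everything else in the two reactions is common to both members. The alcohol is methanol: C3 is a methyl carbon bonded to O9, H3 is one of its hydrogens, and O9 carries H9. The other reactant is an imine with a double bond between C5 and N4, one hydrogen on C5 and a methyl group on N4. Two bonds form and two break: H3-C5 and H9-N4 are the new bonds, while H3-C3 and O9-H9 break. C5-N4 drops to a single bond, and C3-O9 rises to a double bond. The products are formaldehyde, with C3 doubly bonded to O9, and a secondary amine in which N4 carries the former H9, its methyl group and C5, and C5 carries the former H3, its original hydrogen and the varied group.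

Two barriers that lie 1.0 kcal/mol or less apart count as too close to call; both members' barriers are counted from the separated molecules; each structure is optimised at B3LYP-D3(BJ)/def2-SVP, and the harmonic frequencies are computed on it at the same level; the level and the medium stay the same throughout: B3LYP-D3(BJ)/def2-SVP, in the gas phase; the free energies are for 298.15 K, each molecule taken as an ideal gas at 1 atm; the free energy, unlike the electronic energy, counts that two separate molecules give up free motion to reach one saddle point.

In electronic energy one finds a barrier of 19.7 kcal/mol for the dimethoxymethyl member and of 21.1 kcal/mol for the 4-(methoxycarbonyl)phenyl member: the dimethoxymethyl member has the lower barrier, by 1.4 kcal/mol.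

In free energy, the dimethoxymethyl member has a barrier of 29.9 kcal/mol and the 4-(methoxycarbonyl)phenyl member one of 31.0 kcal/mol: the dimethoxymethyl member has the lower barrier, by 1.1 kcal/mol.

With the change of the kind of energy the dimethoxymethyl member's barrier moves by +10.2 kcal/mol and the 4-(methoxycarbonyl)phenyl member's by +9.9 kcal/mol; the gap between the two, counted as the 4-(methoxycarbonyl)phenyl member's barrier less the dimethoxymethyl member's, changes from +1.4 kcal/mol to +1.1 kcal/mol, by 0.3 kcal/mol.

With 192 pairs of 189 reactions of this class counted, the median size of a barrier's move is 10.4 kcal/mol, that of a gap's move 0.4 kcal/mol; 1.0 kcal/mol or less is the move of eight gaps in ten; taken over the 103 pairs whose gap is called in electronic energy: the same order in free energy in 88, the other order in none, too close to call in 15; this pair is among those counted.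

Should a further pair of this class come up, the gap in free energy is estimated as the gap in electronic energy, plus or minus 1.0 kcal/mol in eight cases of ten; a barrier by itself moves by 10.4 kcal/mol in the median, at least twice as far as a gap (0.4 kcal/mol); none of these numbers says how accurate the harmonic treatment is.

This pair's own move of the gap, 0.3 kcal/mol, lies within the 1.0 kcal/mol that covers eight cases of ten; and the order stands: the lower barrier is the dimethoxymethyl member's in electronic energy and in free energy.

How often such an estimate holds was counted on some computed cases of the class; for further cases it may hold less often.

Outside that comparison, on the same geometries, the more reliable ωB97M-V/def2-TZVP gives electronic barriers of 30.5 kcal/mol for the dimethoxymethyl member and 31.3 kcal/mol for the 4-(methoxycarbonyl)phenyl member.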